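`CO[C:9]([CH:8]=[CH2:3])=[CH2:7].c1cc(C[CH:1]=[O:5])ccn1`

C3-C1 and C7-O5 are the two new bonds to make in `CO[C:9]([CH:8]=[CH2:3])=[CH2:7].c1cc(C[CH:1]=[O:5])ccn1>>CO[C:9]1=[CH:8][CH2:3][C@H:1](Cc2ccncc2)[O:5][CH2:7]1`. Nothing breaks outright, but other bonds change as well. C1-O5 drops to a single bond, C3-C8 drops to a single bond, C9-C7 drops to a single bond, and C8-C9 rises to a double bond. C3, C8, C9, C7, O5 and C1 end up in a six-membered ring, with the methoxy group still on C9 and the pyridine ring still hanging off the methylene next to C1. The step drawn here, read from left to right, is a hetero-Diels-Alder reaction of a diene with a heterodienophile. The transition state is the endo one, its reacting atoms forming a ring of six.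

Note to self: what exactly is "the barrier" of this one saddle point? How high is it, in which kind of energy, and counted from where? How far does the number move when the kind of energy changes, and how far when the zero moves?

Before any number, the convention: the setting, unless another is named: electronic energy, ωB97M-V/def2-TZVP//B3LYP-D3(BJ)/def2-SVP, the gas phase, with a barrier measured from the separated molecules. Bare electronic energy gives the step a barrier that comes to 27.0 kcal/mol in electronic energy above the separated molecules at ωB97M-V/def2-TZVP//B3LYP-D3(BJ)/def2-SVP in the gas phase. Zero-point energy is the vibrational energy a molecule keeps even at absolute zero. Including it, the step has a barrier that comes to 29.3 kcal/mol in electronic energy with zero-point energy above the separated molecules at ωB97M-V/def2-TZVP//B3LYP-D3(BJ)/def2-SVP in the gas phase. Enthalpy is the next kind, and here the step shows a barrier that comes to 28.2 kcal/mol in enthalpy above the separated molecules at ωB97M-V/def2-TZVP//B3LYP-D3(BJ)/def2-SVP in the gas phase. Moving to free energy, the step carries a barrier that comes to 44.1 kcal/mol in free energy (harmonic, 1 atm) above the separated molecules at ωB97M-V/def2-TZVP//B3LYP-D3(BJ)/def2-SVP in the gas phase. The low modes get their own treatment in the next figure, a barrier that comes to 44.3 kcal/mol in free energy (low modes after Grimme, 1 atm) above the separated molecules at ωB97M-V/def2-TZVP//B3LYP-D3(BJ)/def2-SVP in the gas phase. The standard state is the final switch, and the harmonic figure becomes a barrier that comes to 42.2 kcal/mol in free energy (harmonic, 1 M) above the separated molecules at ωB97M-V/def2-TZVP//B3LYP-D3(BJ)/def2-SVP in the gas phase. Its partner with the other low-mode treatment is a barrier that comes to 42.4 kcal/mol in free energy (low modes after Grimme, 1 M) above the separated molecules at ωB97M-V/def2-TZVP//B3LYP-D3(BJ)/def2-SVP in the gas phase.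

Now the zero itself. Moving it gives the step a barrier that comes to 30.6 kcal/mol in electronic energy above the complex of the two partners at ωB97M-V/def2-TZVP//B3LYP-D3(BJ)/def2-SVP in the gas phase. The free-energy counterpart is a barrier that comes to 34.7 kcal/mol in free energy (low modes after Grimme, 1 M) above the complex of the two partners at ωB97M-V/def2-TZVP//B3LYP-D3(BJ)/def2-SVP in the gas phase. How far apart do the two zeros lie? Counted from the complex of the two partners the barrier in electronic energy at B3LYP-D3(BJ)/def2-SVP in the gas phase is 6.0 kcal/mol higher than counted from the separated molecules. One caution: in a basis of this size each partner borrows the other's basis functions once the two are close, which lowers the complex and the transition state by a few kcal/mol against the separated molecules (basis-set superposition).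

Now the end of the path. The step shows a reaction energy that comes to -17.3 kcal/mol in electronic energy between the minima at the two ends of the path at ωB97M-V/def2-TZVP//B3LYP-D3(BJ)/def2-SVP in the gas phase. The path has a reaction energy that comes to -15.7 kcal/mol in electronic energy between the minima at the two ends of the path at B3LYP-D3(BJ)/def2-SVP in the gas phase.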